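In `C[C:7]#[N+:6][CH2-:1].C[C:8](C1OCCO1)=[CH2:4]>>C[C:7]1=[N:6][CH2:1][C@:8](C)(C2OCCO2)[CH2:4]1` I have to make two bonds, C7-C4 and C1-C8. C4-C8 drops to a single bond, and N6-C7 drops from a triple to a double bond. Nothing drawn breaks outright. I read the partners atom by atom. In `[CH2-:1][N+:6]#[C:7]C`, C1 is the methylene end and C7 carries the methyl group, with N6 between them. In `[CH2:4]=[C:8](C)C1OCCO1`, C4 is the methylene end of the alkene. C8 carries a methyl group and a five-membered ring with two oxygens. C7 takes C4 and C1 takes C8, so the product `C[C:7]1=[N:6][CH2:1][C@:8](C)(C2OCCO2)[CH2:4]1` has a new five-membered ring of C1, C8, C4, C7 and N6.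

As drawn, from left to right, this step is a 1,3-dipolar cycloaddition of a nitrile ylide to an alkene.

I fix where the structures come from. The saddle point and the minima on both sides were optimised at B3LYP-D3(BJ)/def2-SVP. Every other level is a single point on those geometries. Two questions are open. How high is the barrier at the geometry's own level? How far from that number does each other level stand?

I settle the convention now: unless the sentence names something else, read every energy as electronic energy at B3LYP-D3(BJ)/def2-SVP in the gas phase and every barrier as measured from the separated molecules.

The calculation gives a barrier that comes to 3.0 kcal/mol above the separated molecules, in electronic energy at B3LYP-D3(BJ)/def2-SVP in the gas phase. For the whole step I write down a reaction energy of -72.9 kcal/mol between the separate, relaxed molecules of the two sides, in electronic energy at B3LYP-D3(BJ)/def2-SVP in the gas phase. What does the dispersion term do here? At B3LYP-D3(BJ)/def2-SVP, in electronic energy, the D3(BJ) dispersion term lowers the barrier, counted from the separated molecules, by 7.2 kcal/mol.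

I take that term away and stand at B3LYP/def2-SVP. Here I note a barrier that comes to 10.2 kcal/mol above the separated molecules, in electronic energy at B3LYP/def2-SVP//B3LYP-D3(BJ)/def2-SVP in the gas phase. Beside it I place a reaction energy of -65.0 kcal/mol between the separate, relaxed molecules of the two sides, in electronic energy at B3LYP/def2-SVP//B3LYP-D3(BJ)/def2-SVP in the gas phase.

Now I change the basis set and stand at B3LYP/6-31G(d). This single point has a barrier that comes to 9.2 kcal/mol above the separated molecules, in electronic energy at B3LYP/6-31G(d)//B3LYP-D3(BJ)/def2-SVP in the gas phase. For the two sides I note a reaction energy of -67.9 kcal/mol between the separate, relaxed molecules of the two sides, in electronic energy at B3LYP/6-31G(d)//B3LYP-D3(BJ)/def2-SVP in the gas phase. Set against B3LYP-D3(BJ)/def2-SVP, B3LYP/6-31G(d)//B3LYP-D3(BJ)/def2-SVP raises the barrier, counted from the separated molecules, by 6.2 kcal/mol; both barriers are in electronic energy in the gas phase.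

I keep that basis set and change the functional. I write down a barrier that comes to 3.5 kcal/mol above the separated molecules, in electronic energy at M06-2X/6-31G(d)//B3LYP-D3(BJ)/def2-SVP in the gas phase. Beside it goes a reaction energy of -83.2 kcal/mol between the separate, relaxed molecules of the two sides, in electronic energy at M06-2X/6-31G(d)//B3LYP-D3(BJ)/def2-SVP in the gas phase. Set against B3LYP-D3(BJ)/def2-SVP, M06-2X/6-31G(d)//B3LYP-D3(BJ)/def2-SVP moves the barrier, counted from the separated molecules, by 0.5 kcal/mol: the two values count as about the same; both barriers are in electronic energy in the gas phase.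

I stay with this functional and take the other basis set, M06-2X/6-311+G(d,p). Here I note a barrier that comes to 5.3 kcal/mol above the separated molecules, in electronic energy at M06-2X/6-311+G(d,p)//B3LYP-D3(BJ)/def2-SVP in the gas phase. For the two sides I have a reaction energy of -78.1 kcal/mol between the separate, relaxed molecules of the two sides, in electronic energy at M06-2X/6-311+G(d,p)//B3LYP-D3(BJ)/def2-SVP in the gas phase. Set against B3LYP-D3(BJ)/def2-SVP, M06-2X/6-311+G(d,p)//B3LYP-D3(BJ)/def2-SVP raises the barrier, counted from the separated molecules, by 2.3 kcal/mol; both barriers are in electronic energy in the gas phase.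

One level remains, ωB97M-V/def2-TZVP. I write down a barrier that comes to 6.4 kcal/mol above the separated molecules, in electronic energy at ωB97M-V/def2-TZVP//B3LYP-D3(BJ)/def2-SVP in the gas phase. Beside it I place a reaction energy of -79.3 kcal/mol between the separate, relaxed molecules of the two sides, in electronic energy at ωB97M-V/def2-TZVP//B3LYP-D3(BJ)/def2-SVP in the gas phase. Set against B3LYP-D3(BJ)/def2-SVP, ωB97M-V/def2-TZVP//B3LYP-D3(BJ)/def2-SVP raises the barrier, counted from the separated molecules, by 3.4 kcal/mol; both barriers are in electronic energy in the gas phase.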